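Exam question: for the step `CC(C)OC[C:9]#[CH:4].C1CO[BH:6]O1>>CC(C)OC/[CH:9]=[CH:4]/[B:6]1OCCO1`, what barrier and what reaction energy does the calculation give at each of three levels of theory, all evaluated on one set of optimised structures?

Three bonds are at stake. C4-B6 forms between the terminal alkyne carbon and boron, C9-H6 forms between the inner alkyne carbon and the hydrogen that boron carries, and B6-H6 breaks. C4-C9 is drawn triple on the left of the arrow and double on the right. B6 is part of a five-membered ring with two oxygen atoms on both sides of the arrow, and the ether side chain stays on C9. The product is drawn with boron and that side chain on opposite sides of the double bond, so H6 and B6 stand on the same side.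

As drawn, from left to right, this step is a hydroboration of an alkyne by a free monomeric borane, boron and hydrogen adding to one side over four centres.

All three bond changes belong to the same step. The saddle point and the minima on both sides were optimised at B3LYP-D3(BJ)/def2-SVP in the gas phase, and every other level is a single point on those structures.

Three questions are open. How high is the saddle point above the separated alkyne and borane? What energy separates the two sides of the arrow? How far do these two numbers differ from level to level?

Unless something else is named, barriers are counted from the separated molecules and given in electronic energy, in the gas phase, at B3LYP-D3(BJ)/def2-SVP. At the level of the structures themselves, the step has a 29.0 kcal/mol barrier above the separated molecules, in electronic energy at B3LYP-D3(BJ)/def2-SVP in the gas phase. For the two sides of the arrow, the calculation finds a reaction energy of -54.1 kcal/mol between the separate, relaxed molecules of the two sides, in electronic energy at B3LYP-D3(BJ)/def2-SVP in the gas phase.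

The next level changes the basis set alone. Its single point gives the step a 34.9 kcal/mol barrier above the separated molecules, in electronic energy at B3LYP-D3(BJ)/def2-TZVP//B3LYP-D3(BJ)/def2-SVP in the gas phase. The two sides of the arrow now stand apart by a reaction energy of -49.5 kcal/mol between the separate, relaxed molecules of the two sides, in electronic energy at B3LYP-D3(BJ)/def2-TZVP//B3LYP-D3(BJ)/def2-SVP in the gas phase. Set against the starting level, the shift reads as follows in one clause: with B3LYP-D3(BJ)/def2-SVP as the reference, B3LYP-D3(BJ)/def2-TZVP//B3LYP-D3(BJ)/def2-SVP gives a barrier, counted from the separated molecules, that is 5.9 kcal/mol higher, in electronic energy in the gas phase.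

The remaining level keeps that basis set and changes the functional. On the same structures, the step now has a 32.7 kcal/mol barrier above the separated molecules, in electronic energy at M06-2X/def2-TZVP//B3LYP-D3(BJ)/def2-SVP in the gas phase. For the two sides of the arrow, this single point yields a reaction energy of -48.4 kcal/mol between the separate, relaxed molecules of the two sides, in electronic energy at M06-2X/def2-TZVP//B3LYP-D3(BJ)/def2-SVP in the gas phase. With B3LYP-D3(BJ)/def2-SVP as the reference, M06-2X/def2-TZVP//B3LYP-D3(BJ)/def2-SVP gives a barrier, counted from the separated molecules, that is 3.7 kcal/mol higher, in electronic energy in the gas phase.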